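Two drawings, to be checked atom by atom before anything is believed of them: `C[CH2:3][CH2:2][O:11]C=O>>O=C[O+:11]=[CH-:2].C[CH3:3]` and `C=[N:12][C@H:6](C)[CH2:10][NH:1]C>>C[CH:6]=[CH2:10].C=[N:12][NH:1]C`. The first reaction is the one that starts from an ester. The second reaction is the one that starts from a chain with two nitrogen atoms.

Take the first reaction and read its left side, `C[CH2:3][CH2:2][O:11]C=O`. It is propyl formate. A straight chain of three carbon atoms hangs on O11, and O11 also carries the formyl group, a carbonyl carbon with one hydrogen of its own. C2 is the methylene carbon bonded to O11, and H2 is one of its two hydrogen atoms. C3 is the middle methylene carbon of the propyl chain, and beyond C3 stands the terminal methyl group. Each change can be checked against both sides of the arrow. C3-C2 breaks, which parts the oxygen-bearing carbon from the two-carbon remainder. C2-H2 breaks and C3-H2 forms: the hydrogen goes from one carbon to its neighbour. C2-O11 rises to a double bond. On the right stand two molecules. One is `C[CH3:3]`, ethane, made of C3, its methyl neighbour and the arriving H2. The other is `O=C[O+:11]=[CH-:2]`, in which C2 keeps a single hydrogen and is drawn with a formal negative charge, O11 is drawn with a formal positive charge, and the formyl group is untouched. The tally of hydrogen atoms closes: eight on the left, six in ethane and two in the charged fragment. At the saddle point C2, C3 and H2 form a ring of three atoms, and O11 stands outside the ring.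

Each barrier is counted from the minimum at the reactant end of the path; all stand at ωB97M-V/def2-TZVP on geometries from B3LYP-D3(BJ)/def2-SVP in the gas phase. A frequency calculation at B3LYP-D3(BJ)/def2-SVP gives the zero-point and thermal terms; the temperature is 298.15 K. The barrier of the first reaction, kind by kind, in kcal/mol: 94.8 (electronic energy), 89.5 (with zero-point energy), 89.9 (enthalpy), 88.7 (free energy, harmonic, 1 atm), 88.9 (free energy, low modes after Grimme, 1 M).

Now the second reaction, again from its left side, `C=[N:12][C@H:6](C)[CH2:10][NH:1]C`. N12 is an imine nitrogen, double-bonded to a terminal methylene carbon and single-bonded to C6. C6 is a stereocentre drawn with a fixed configuration; it bears a methyl group, one hydrogen, N12 and C10. C10 is a methylene carbon, and it is bonded to N1. N1 is a secondary amine nitrogen with one hydrogen and one methyl group. The changes can be checked one at a time here too. C6-N12 breaks. C10-N1 breaks. N1-N12 forms, a bond between two nitrogen atoms that were three bonds apart in the chain. C6-C10 rises to a double bond. On the right stands `C[CH:6]=[CH2:10]`, propene, in which C6 is a stereocentre no longer. Beside it stands `C=[N:12][NH:1]C`, where N12 keeps its double bond to the methylene carbon and N1 keeps its hydrogen and its methyl group. The tally closes again: twelve hydrogen atoms on the left, six in propene and six in the nitrogen fragment. Every one of them stays on the atom that bore it at the start. At the saddle point N1, C10, C6 and N12 form a ring of four atoms.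

From electronic energy to free energy, the second reaction's barrier in kcal/mol reads 99.8 (electronic energy), 97.1 (zero-point energy added), 96.7 (enthalpy), 98.2 (free energy, harmonic, 1 atm), 97.8 (free energy, low modes after Grimme, 1 M). A move of the standard state from 1 atm to 1 M changes neither free-energy barrier: one species goes in and one saddle point comes out in each reaction. The low modes' treatment after Grimme moves the first reaction's barrier by +0.2 and the second's by -0.4 kcal/mol in the last step, apart from the standard state.

Set the drawings side by side. In both, an open chain gives up a hydrocarbon: ethane in the first reaction, propene in the second reaction. In both, two bonds break, one forms, and one rises to a double bond. The heteroatoms differ, oxygen in the one and nitrogen in the other. The fragment left beside ethane is drawn with formal charges, while both products of the second reaction are drawn neutral. The ring at the saddle point has three atoms in the first reaction and four in the second reaction. A drawn stereocentre disappears in the second reaction alone.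

Read off the two drawings, one or more of the bonds that form or break in the first reaction end at a hydrogen atom, in the second reaction none does; both start from one molecule and end as more than one. Ethane split from an ester, set beside propene split from an imine: in electronic energy the second reaction's barrier is the higher by 5.0 kcal/mol, in free energy (low modes after Grimme, 1 M) by 8.9 kcal/mol: the gap has grown by 3.9 kcal/mol. For the hydrogen shift and the four-atom exchange, zero-point energy shifts the first reaction's barrier by -5.3 and the second reaction's by -2.7 kcal/mol; 2.6 kcal/mol lies between the two steps, and the lower one is the first reaction's. Bonds to hydrogen can be counted off the drawings, eight in the ester and twelve in the amine; the first reaction has eight modes above 2,500 cm-1 in the reactant and seven at the saddle point; the second has twelve and twelve; in both the first count equals the number of bonds to hydrogen atoms. Taking the propyl ester and then the amine chain, of the two zero-point steps the modes above 2,500 cm-1 give -4.3 in the first reaction and 0.0 kcal/mol in the second, 4.3 kcal/mol apart, the lower in the first reaction; all other modes together give -1.0 in the first and -2.7 kcal/mol in the second. Here, as in 78 of 100 pairs of this kind, the reaction with a hydrogen among the atoms whose bonds form or break has the lower zero-point step. The modes above 2,500 cm-1 are the stretches of the bonds to hydrogen; in the first reaction the hydrogen whose bond breaks has no such stretch at the saddle point, and that stretch's zero-point energy comes off the barrier. Now the carbon-to-carbon hydrogen shift among its own kind: -5.3 kcal/mol is the first reaction's zero-point step; the 830 reactions from one molecule, where a hydrogen goes from carbon to carbon, have a median of -3.7, with the first tenth at -5.2 and the last at -2.7 kcal/mol: it lies below the first. The four-atom exchange has its own company too: -2.7 kcal/mol is the second reaction's zero-point step; the 2,894 reactions from one molecule with no hydrogen among the atoms whose bonds form or break, whose changing bonds close a ring of four, have a median of -1.9, with the first tenth at -3.3 and the last at -0.8 kcal/mol: it lies between the two tenths.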